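The groups around the reacting atoms can be read straight from the drawing. In the diazo compound `CC(=O)[CH:6]=[N+:7]=[N-:2]`, C6 carries an acetyl group and one hydrogen, and it is joined to N7, which is joined in turn to the terminal nitrogen N2. In the alkene `C[C:1](C1OCCO1)=[CH2:3]`, C1 carries a methyl group and the ring carbon of a cyclic acetal, with two oxygen atoms on that carbon, while C3 is a methylene end. The whole change, as drawn, is `CC(=O)[CH:6]=[N+:7]=[N-:2].C[C:1](C1OCCO1)=[CH2:3]>>CC(=O)[C@@H:6]1[N:7]=[N:2][CH2:3][C@@:1]1(C)C1OCCO1`. As drawn, from left to right, this step is a 1,3-dipolar cycloaddition of a diazo compound to an alkene. Two bonds form, C6-C1 and N2-C3. C6-N7 and C1-C3 each drop to a single bond. The drawn product holds a ring of five atoms with a nitrogen-nitrogen double bond inside it. The acetyl group stays on C6, and the methyl group and the acetal stay on C1, so two neighbouring ring carbons bear these groups, while C3 bears two hydrogens.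

What the path adds to this drawing is a series of distances and energies. Unless something else is named, barriers are counted from the complex of the two partners and given in electronic energy, in the gas phase, at B3LYP-D3(BJ)/def2-SVP. By bond order is meant the Wiberg bond order in the IAO basis. Two pairs of atoms carry the account, C6 with C1 and N2 with C3. 5% of the way along the stretch of the path in which the bonds change, the electronic energy at B3LYP-D3(BJ)/def2-SVP in the gas phase lies 12.4 kcal/mol above the complex of the two partners; C6-C1 measures 2.68 Å (bond order 0.05), N2-C3 measures 2.51 Å (0.07).

Where does the transition state lie? The transition state lies at 43% of the stretch of the path in which the bonds change. The reacting atoms form a ring of five atoms at the transition state, and its shape is s-trans: the oxygen of the carbonyl group on C6 stands on the side of its bond to C6 away from the double bond C6-N7. What do C6-C1 and N2-C3 measure at that place? 43% of the way along the stretch of the path in which the bonds change, the electronic energy at B3LYP-D3(BJ)/def2-SVP in the gas phase lies 22.7 kcal/mol above the complex of the two partners; C6-C1 measures 2.28 Å (bond order 0.33), N2-C3 measures 2.12 Å (0.39).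

How high is the transition state? The calculation gives a barrier of 22.7 kcal/mol above the complex of the two partners, in electronic energy at B3LYP-D3(BJ)/def2-SVP in the gas phase. Beside it stands a barrier of 25.0 kcal/mol above the complex of the two partners, in electronic energy at ωB97M-V/def2-TZVP//B3LYP-D3(BJ)/def2-SVP in the gas phase.

How far have the two forming bonds changed at the transition state? At the transition state the two forming bonds stand, on average, at 37% of their change in bond order; under 40% counts as early and over 60% as late, so it is early; the per cent of the stretch measures something else, the place on the way. The path has a single stage.

Return now to the same two pairs of atoms, C6-C1 and N2-C3. 97% of the way along the stretch of the path in which the bonds change, the electronic energy at B3LYP-D3(BJ)/def2-SVP in the gas phase lies 8.7 kcal/mol below the complex of the two partners; C6-C1 measures 1.71 Å (bond order 0.87), N2-C3 measures 1.58 Å (0.94). At 97% of that stretch the path is not yet at its end: the energy there lies 10.8 kcal/mol above the minimum at the product end of the path. The step carries a reaction energy of -19.5 kcal/mol between the minima at the two ends of the path, in electronic energy at B3LYP-D3(BJ)/def2-SVP in the gas phase. With the geometries unchanged, a better level, ωB97M-V/def2-TZVP, gives this step a reaction energy of -27.5 kcal/mol.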